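`[CH2:4]=[O+:3][O-:1].Cc1cccc(CC[OH:7])c1`

Two bonds have to be made in this case, C4-O7 and O1-H7, and one has to be broken, O7-H7, as the labelled reaction shows: `[CH2:4]=[O+:3][O-:1].Cc1cccc(CC[OH:7])c1>>Cc1cccc(CC[O:7][CH2:4][O:3][OH:1])c1`. As drawn, from left to right, this step is an addition of the O-H bond of a single water or alcohol molecule across a carbonyl oxide, computed in the gas phase. The carbonyl oxide `[CH2:4]=[O+:3][O-:1]` has a central O3 with a formal positive charge, bound to the methylene carbon C4 by a double bond and to the terminal O1, which bears a formal negative charge. The alcohol `Cc1cccc(CC[OH:7])c1` carries its hydroxyl group, O7 with H7, at the end of a two-carbon chain on a benzene ring, and a methyl group stands meta to that chain on the ring. In the product `Cc1cccc(CC[O:7][CH2:4][O:3][OH:1])c1`, C4 is bonded to both O7 and O3, O3 to O1, and H7 to O1. The three-atom unit C4, O3 and O1 takes up both parts of the hydroxyl group: O7 ends on C4, at one end of that unit, and the former H7 on O1, at the other. The two formal charges of the carbonyl oxide are gone in this drawing, and C4-O3 drops to a single bond. The chain, the ring and the methyl group stand unchanged on both sides. What the structures leave open is the course of these changes along the path, and the calculation can speak to that.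

Here the level is B3LYP-D3(BJ)/def2-SVP in the gas phase, energies are told in electronic energy and a barrier is measured from the complex of the two partners, save where something else is named. By bond order is meant the Wiberg bond order in the IAO basis, by charge the IAO charge. The atoms to watch are C4, O7, O1 and H7. 2% into the stretch of the path in which the bonds change, the electronic energy at B3LYP-D3(BJ)/def2-SVP in the gas phase stands at 3.1 kcal/mol above the complex of the two partners; C4-O7 is 2.35 Å long (bond order 0.13), O1-H7 is 1.69 Å long (0.15), O7-H7 is 1.00 Å long (0.73).

Where along that stretch does the transition state lie? The transition state lies at 30% of the stretch of the path in which the bonds change. How high does the saddle point stand? The climb comes out as a barrier that comes to 5.1 kcal/mol above the complex of the two partners, in electronic energy at B3LYP-D3(BJ)/def2-SVP in the gas phase. Beside it stands a barrier that comes to 4.7 kcal/mol above the complex of the two partners, in electronic energy at ωB97M-V/def2-TZVP//B3LYP-D3(BJ)/def2-SVP in the gas phase. How far have the three forming and breaking bonds come at that transition state? Early or late is judged here by the bond orders: on average the three forming and breaking bonds have come 23% of their way at the transition state (early under 40%, late over 60%), which makes it early; the place on the way, in per cent of the stretch, is a second measure.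

Do O1-H7 and O7-H7 change together or one after the other? Along the path O1-H7 and O7-H7 change together. At the transition state, O1-H7 and O7-H7 are about equally far along. Where does each bond reach the middle of its change? C4-O7 has made half of its change by 42% of the stretch of the path in which the bonds change; O1-H7 has made half of its change by 42% of that stretch; O7-H7 has made half of its change by 43% of that stretch. The path runs in one stage.

Back at the saddle point, the atoms to look at are again C4, O7, O1 and H7. 30% into the stretch of the path in which the bonds change, the electronic energy at B3LYP-D3(BJ)/def2-SVP in the gas phase stands at 5.1 kcal/mol above the complex of the two partners; C4-O7 is 2.05 Å long (bond order 0.33), O1-H7 is 1.48 Å long (0.27), O7-H7 is 1.07 Å long (0.61). At 30% of that stretch the path is not yet at its end: the energy there lies 41.5 kcal/mol above the minimum at the product end of the path. The calculation gives a reaction energy that comes to -36.4 kcal/mol between the minima at the two ends of the path, in electronic energy at B3LYP-D3(BJ)/def2-SVP in the gas phase.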